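`O[C:4]([C:1](=[O:8])[NH2:6])=[CH2:7]`

Which groups sit on the reacting atoms? The reactant has a terminal methylene carbon, C7, doubly bonded to C4. C4 bears a hydroxyl group and is singly bonded to C1, the carbonyl carbon of a primary amide group, whose nitrogen is N6 and whose oxygen is O8. The step as drawn is `O[C:4]([C:1](=[O:8])[NH2:6])=[CH2:7]>>O[C:4](=[C:1]=[O:8])[CH2:7][NH2:6]`.

A carbon-nitrogen bond forms, a carbon-nitrogen bond breaks, a carbon-carbon single bond becomes a double bond and a carbon-carbon double bond becomes a single bond: this pattern the step shares with the other members of its class, steps that start from one molecule, all from two public data sets, all recomputed at one level. In the steps of one class the same bonds change and the same ones share an atom; the members have at most 9 non-hydrogen atoms.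

Where does the nitrogen end up? C1-N6 breaks and N6-C7 forms. The amino nitrogen, bonded to the carbonyl carbon C1 in the reactant, is bonded to the methylene carbon C7 in the product. C4 stands between these two carbons.

What becomes of the carbon chain? C4-C7 drops to a single bond and C1-C4 rises to a double bond. The product is a ketene: C1 now bears two double bonds, one to C4 and one to O8, and no other group. C4 now bears the hydroxyl group and an aminomethyl group, whose carbon is C7.

What do the reacting atoms form at the saddle point? Four of the five labelled atoms, C1, C4, C7 and N6, form a ring there, and O8 lies outside it.

In this class one molecule passes through the saddle point; its barriers here are measured from the minimum at the reactant end of the path, at B3LYP-D3(BJ)/def2-SVP, gas phase, on that level's own geometries and harmonic frequencies. No vibration is ever at rest; what all of them keep at absolute zero is the zero-point energy, and its change enters the barrier. The electronic barrier of this step, 74.9 kcal/mol, becomes 73.7 kcal/mol with zero-point energy: the correction amounts to -1.2 kcal/mol. The class is counted over 165 steps: their median correction is -1.8 kcal/mol, and four in five of them fall between -2.9 kcal/mol and -1.1 kcal/mol; the step told here lies inside that range. With only the electronic barrier of a further step in hand: take off 1.8 kcal/mol, keep 1.1 kcal/mol as margin; at least four of five counted steps lay inside. 74.9 kcal/mol less 1.8 kcal/mol leaves 73.1 kcal/mol; computed: 73.7 kcal/mol; the gap, 0.6 kcal/mol, lies inside the margin.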